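Student: When `C=NC` meets `C/C=C\N` and gives `C=CC(N)CNC`, what happens along the way, and where does the top of the hill lie?

Tutor: Let us begin with what the drawings tell us, using the labelled reaction `C[N:1]=[CH2:4].N/[CH:2]=[CH:6]\[CH3:9]>>C[NH:1][CH2:4][CH:2](N)[CH:6]=[CH2:9]`. In the imine, N1 carries a methyl group and is doubly bonded to the methylene carbon C4. In the other molecule, C2 carries an amino group and is doubly bonded to C6, and C6 carries the methyl carbon C9, one of whose hydrogens is H9. In the product, C4 is attached to C2, the former H9 sits on N1, and the double bond stands between C6 and C9, which is now a terminal methylene.

From this we can list the changes. C4-C2 forms. N1-H9 forms. C9-H9 breaks. C2-C6 drops to a single bond, C9-C6 rises to a double bond, and C4-N1 drops to a single bond. Count the atoms involved: N1, C4, C2, C6, C9 and H9 close a ring of six in the transition state.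

The drawings leave several things open. Does all of this happen in one go, or is there a stop on the way? Where on the path does the transition state lie? How far has the hydrogen travelled there, and how far has the carbon-carbon bond come? How high is the barrier?

Two conventions are needed for the walk: charges are IAO charges and bond orders are Wiberg bond orders in the IAO basis, and energies are given in electronic energy at B3LYP-D3(BJ)/def2-SVP in the gas phase, unless something else is named, and a barrier is counted from the complex of the two partners.

Start at the reactant end and look at the two gaps that must close and at the bond that still holds H9. The calculation finds that at 1% of the stretch of the path in which the bonds change the electronic energy at B3LYP-D3(BJ)/def2-SVP in the gas phase is 9.0 kcal/mol above the complex of the two partners, with C4-C2 at 2.59 Å (bond order 0.05), N1-H9 at 1.93 Å (0.06), C9-H9 at 1.11 Å (0.88).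

On the number of stops, the calculation finds that the path has a single stage.

Next, the position of the top. According to the calculation, the transition state comes at 40% of the stretch of the path in which the bonds change, and judged by how far the bond changes have come, the transition state is central.

Now compare the three bonds at that top. For the hydrogen, C9-H9 and N1-H9 are about equally far along at the transition state. For the carbon-carbon bond, N1-H9 is further along than C4-C2 at the transition state.

The same matter can be followed along the whole path, by asking where each bond is midway through its change. For the hydrogen, N1-H9 reaches half of its change at 37% of the stretch of the path in which the bonds change, and C9-H9 reaches half of its change at 37% of that stretch. For the two carbons, C4-C2 reaches half of its change at 53% of that stretch.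

Then the height. The path's own top stands as a barrier of 31.2 kcal/mol in electronic energy above the complex of the two partners at B3LYP-D3(BJ)/def2-SVP in the gas phase. On the same geometries, the second calculation gives a barrier of 38.5 kcal/mol in electronic energy above the complex of the two partners at ωB97M-V/def2-TZVP//B3LYP-D3(BJ)/def2-SVP in the gas phase.

Finally, walk to the product end and look again at the same three distances, asking where H9 now rests and how close C4 stands to C2. There the calculation finds that at 98% of the stretch of the path in which the bonds change the electronic energy at B3LYP-D3(BJ)/def2-SVP in the gas phase is 4.8 kcal/mol above the complex of the two partners, with C4-C2 at 1.72 Å (bond order 0.85), N1-H9 at 1.01 Å (0.88), C9-H9 at 2.17 Å (0.03).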